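`CC(=O)[C:7]#[N+:4][N-:2]C.CC(=O)[C:8]#[CH:5]`

Two bonds have to be made: C7-C5 and N2-C8. Here is the step as drawn: `CC(=O)[C:7]#[N+:4][N-:2]C.CC(=O)[C:8]#[CH:5]>>CC(=O)[c:7]1[n:4][n:2](C)[c:8](C(C)=O)[cH:5]1`. As drawn, from left to right, this step is a 1,3-dipolar cycloaddition of a nitrile imine to an alkyne.

I read the left side atom by atom. C7 carries an acetyl group and a triple bond to N4. N4 is joined to N2, and N2 carries a methyl group. N4 carries a formal plus charge and N2 a formal minus charge. In the other partner, C8 carries an acetyl group and a triple bond to C5, and C5 carries the one hydrogen. On the right, C7, N4, N2, C8 and C5 make a five-membered ring, and no atom carries a formal charge. I walk round that ring: C7 to N4, N4 to N2, N2 to C8, C8 to C5, C5 back to C7. So C5 stands between the two acetyl-bearing carbons. N2 and C8 are neighbours, so the methyl group and the acetyl group on C8 stand on adjacent ring atoms. Two bonds form and none breaks. C7-N4 and C5-C8 are triple as drawn on the left, and on the right each is a ring bond.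

I fix my terms now: unless the sentence names something else, read every energy as electronic energy at B3LYP-D3(BJ)/def2-SVP in the gas phase and every barrier as measured from the complex of the two partners. For the bonds, the charges are IAO charges and the bond orders are of Wiberg's kind, in the IAO basis.

Where does the transition state lie? The transition state lies at 14% of the stretch of the path in which the bonds change. How high is the climb to it? The calculation finds a barrier of 6.7 kcal/mol at B3LYP-D3(BJ)/def2-SVP in the gas phase, in electronic energy, above the complex of the two partners. Beside it stands a barrier of 9.0 kcal/mol at ωB97M-V/def2-TZVP//B3LYP-D3(BJ)/def2-SVP in the gas phase, in electronic energy, above the complex of the two partners. How far have the two forming bonds come at that transition state? At the transition state the two forming bonds stand, on average, at 12% of their change in bond order; under 40% counts as early and over 60% as late, so it is early; the per cent of the stretch measures something else, the place on the way.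

On the path I look at C7 and C5, then at N2 and C8. At 25% of the stretch of the path in which the bonds change, the electronic energy at B3LYP-D3(BJ)/def2-SVP in the gas phase is 4.5 kcal/mol above the complex of the two partners, with C7-C5 at 2.04 Å (bond order 0.43), N2-C8 at 2.59 Å (0.18).

Do C7-C5 and N2-C8 change together or one after the other? Along the path N2-C8 lags behind C7-C5. C7-C5 reaches half of its change at 35% of the stretch of the path in which the bonds change, and N2-C8 reaches half of its change at 66% of that stretch. Along the path the bonds change in one stage.

I return to C7, C5, N2 and C8. At 99% of the stretch of the path in which the bonds change, the electronic energy at B3LYP-D3(BJ)/def2-SVP in the gas phase is 84.7 kcal/mol below the complex of the two partners, with C7-C5 at 1.44 Å (bond order 1.24), N2-C8 at 1.45 Å (1.15).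

The point at 99% of that stretch is not the path's end: its energy stands 26.0 kcal/mol above the minimum at the product end of the path. The whole step has a reaction energy of -110.7 kcal/mol at B3LYP-D3(BJ)/def2-SVP in the gas phase, in electronic energy, between the minima at the two ends of the path.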